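The ring of atoms in which the bonds change is built from two molecules, drawn here with their labels: `[N-:4]=[N+:5]=[O:8].CC(C)(C)C[C:2]#[CH:9]>>CC(C)(C)C[c:2]1[o:8][n:5][n:4][cH:9]1`.

As drawn, from left to right, this step is a 1,3-dipolar cycloaddition of nitrous oxide to an alkyne.

What does each molecule bring to that ring? Nitrous oxide, `[N-:4]=[N+:5]=[O:8]`, is a chain of three atoms with N5 in the middle. N4 carries the formal negative charge, N5 carries the formal positive charge, and a double bond links N5 to each end of the chain. The alkyne `CC(C)(C)C[C:2]#[CH:9]` brings two carbons, C2 and C9, joined by a triple bond.

What sits at those two carbons? C9 bears one hydrogen. C2 bears a methylene group, and that methylene group carries a tert-butyl group.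

Which atoms bond to which? O8 pairs with C2 and N4 pairs with C9, so O8-C2 and N4-C9 are the two bonds that form. At the saddle point the reacting atoms C2, C9, N4, N5 and O8 stand in a ring of five atoms.

Which drawn bonds between these atoms change as well? C2-C9 drops to a double bond, and O8-N5 drops to a single bond.

What is new in the product? `CC(C)(C)C[c:2]1[o:8][n:5][n:4][cH:9]1` holds a ring closed by the two new bonds, and N4 and N5 carry no formal charge. C2 now bears O8 as well as its methylene group, and C9 bears N4 as well as its hydrogen.

Harmonic frequencies, geometries and energies all come from B3LYP-D3(BJ)/def2-SVP; ideal gases, 1 atm each, 298.15 K; both barriers are heights above the separated molecules; throughout this class two molecules meet at the saddle point. The Gibbs free energy of activation is the electronic barrier plus the changes in zero-point energy and thermal enthalpy, plus the entropy term, which is minus the temperature times the change in entropy. On this step a correction of +10.8 kcal/mol links the electronic barrier, 22.7 kcal/mol, to the barrier in free energy, 33.5 kcal/mol. By itself the entropy term is +10.8 kcal/mol: two molecules that moved freely are one unit at the saddle point, and that motion is now vibration. 119 steps counted for the class: a median correction of +11.0 kcal/mol, four in five between +10.5 kcal/mol and +12.3 kcal/mol; this step's correction lies inside that range. The class's lesson for a further step: electronic barrier plus 11.0 kcal/mol for the barrier in free energy; a margin of 1.3 kcal/mol covered at least four in five counted steps. Applied here the rule yields 33.7 kcal/mol, the calculation 33.5 kcal/mol; that leaves 0.2 kcal/mol, which is inside the margin.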